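Bonds to make, bonds to break: I read them off `COC(OC)[C-:4]([N+:3]#[C:2]C)[C:8](C)=[O:5]>>COC(OC)[c:4]1[n:3][c:2](C)[o:5][c:8]1C`. C2-O5 has to form. As drawn, no bond breaks.

As drawn, from left to right, this step is a ring closure of a C-acyl nitrile ylide to an oxazole.

Now I go through the left side atom by atom. C2 carries a methyl group and is triple-bonded to N3. N3 has a formal plus charge and C4 a formal minus. C4 also bears the carbon with the two methoxy groups. C4 is bonded to C8, which carries a methyl group and is double-bonded to O5.

The right side has a five-membered ring with one oxygen and one nitrogen, and it has no formal charge. O5 is bonded to both C2 and C8 there. So C2-O5 closes the ring. C8-O5 drops to a single bond. C4-C8 gains double-bond character. C2-N3 is drawn triple on the left and as a ring bond on the right.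

I commit to one set of structures. The saddle point and the minima on both sides were optimised at B3LYP-D3(BJ)/def2-SVP, and every other level is a single point on those geometries. Two questions are open. How high is the barrier to closing C2-O5? And how far does that number differ from level to level?

Unless something else is named, an energy here is an electronic energy at B3LYP-D3(BJ)/def2-SVP in the gas phase, and a barrier is counted from the reactant at its lowest located minimum. The optimisation level itself comes with a barrier of 2.7 kcal/mol in electronic energy above the reactant at its lowest located minimum at B3LYP-D3(BJ)/def2-SVP in the gas phase.

Now the other levels, one at a time. I start with one functional and its first basis set, and the calculation gives a barrier of 3.3 kcal/mol in electronic energy above the reactant at its lowest located minimum at M06-2X/6-311+G(d,p)//B3LYP-D3(BJ)/def2-SVP in the gas phase. I change the basis set and find a barrier of 3.3 kcal/mol in electronic energy above the reactant at its lowest located minimum at M06-2X/def2-TZVP//B3LYP-D3(BJ)/def2-SVP in the gas phase. I switch to another functional and write down a barrier of 2.4 kcal/mol in electronic energy above the reactant at its lowest located minimum at PBE0-D3(BJ)/def2-TZVP//B3LYP-D3(BJ)/def2-SVP in the gas phase. The remaining level brings a barrier of 2.7 kcal/mol in electronic energy above the reactant at its lowest located minimum at ωB97X-D/6-311+G(d,p)//B3LYP-D3(BJ)/def2-SVP in the gas phase.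

Next, the far end of the path. What separates the two sides once each is relaxed? I begin with a -40.9 kcal/mol reaction energy in electronic energy between the separate, relaxed molecules of the two sides at B3LYP-D3(BJ)/def2-SVP in the gas phase. Beside it I put a -45.8 kcal/mol reaction energy in electronic energy between the separate, relaxed molecules of the two sides at M06-2X/6-311+G(d,p)//B3LYP-D3(BJ)/def2-SVP in the gas phase. Then I note a -46.4 kcal/mol reaction energy in electronic energy between the separate, relaxed molecules of the two sides at M06-2X/def2-TZVP//B3LYP-D3(BJ)/def2-SVP in the gas phase. The next value is a -46.0 kcal/mol reaction energy in electronic energy between the separate, relaxed molecules of the two sides at PBE0-D3(BJ)/def2-TZVP//B3LYP-D3(BJ)/def2-SVP in the gas phase. I close this column with a -45.0 kcal/mol reaction energy in electronic energy between the separate, relaxed molecules of the two sides at ωB97X-D/6-311+G(d,p)//B3LYP-D3(BJ)/def2-SVP in the gas phase.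

What remains is how each barrier stands against the level of the geometry. I keep the same order of levels.

Here is my first comparison: in electronic energy in the gas phase, the change from B3LYP-D3(BJ)/def2-SVP to M06-2X/6-311+G(d,p)//B3LYP-D3(BJ)/def2-SVP moves the barrier, counted from the reactant at its lowest located minimum, by 0.6 kcal/mol, which counts as about the same. I take the second basis set: in electronic energy in the gas phase, the change from B3LYP-D3(BJ)/def2-SVP to M06-2X/def2-TZVP//B3LYP-D3(BJ)/def2-SVP moves the barrier, counted from the reactant at its lowest located minimum, by 0.6 kcal/mol, which counts as about the same. I turn to the next functional: in electronic energy in the gas phase, the change from B3LYP-D3(BJ)/def2-SVP to PBE0-D3(BJ)/def2-TZVP//B3LYP-D3(BJ)/def2-SVP moves the barrier, counted from the reactant at its lowest located minimum, by 0.3 kcal/mol, which counts as about the same. I end with the remaining level: in electronic energy in the gas phase, the change from B3LYP-D3(BJ)/def2-SVP to ωB97X-D/6-311+G(d,p)//B3LYP-D3(BJ)/def2-SVP moves the barrier, counted from the reactant at its lowest located minimum, by 0.0 kcal/mol, which counts as about the same.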